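`N#CC/[CH:8]=[CH:9]/[CH2:2][B:3](Cl)Cl>>N#CC[C@H:8]([CH:9]=[CH2:2])[B:3](Cl)Cl`

`Cl[B:3](Cl)[CH2:2]/[CH:9]=[CH:8]/C1CCCC1>>Cl[B:3](Cl)[C@H:8](C1CCCC1)[CH:9]=[CH2:2]`

As drawn, from left to right, either reaction is a 1,3-borotropic shift of an allylboron compound.

One change separates the two structures: the group on C8. The cyanomethyl member has a cyanomethyl group there, a methylene carbon bearing a cyano group, and the cyclopentyl member has a cyclopentyl group, joined to C8 through a ring carbon. The cyclopentyl group is a saturated ring of five carbons.

Each reactant is an allylboron compound with a dichloroboryl group: B3 carries two chlorines and is bonded to the methylene carbon C2. C2 is bonded to C9, and C9 is double-bonded to C8, with the alkene drawn trans. C8 also has one hydrogen.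

In both reactions B3-C8 forms and B3-C2 breaks. C9-C8 drops to a single bond and C2-C9 rises to a double bond. C8, the atom carrying the changed group, is thus an atom that gains a bond.

Each product has B3, still with its two chlorines, on C8, and C9 and C2 make up a terminal vinyl group on that same carbon. C8 is now a stereocentre, with hydrogen, the changed group, boron and C9 as its four substituents.

Gaps of 1.0 kcal/mol or less are left uncalled; the geometries come from B3LYP-D3(BJ)/def2-SVP for both levels; a barrier means, for both members, the height above the reactant at its lowest located minimum; every barrier below is an electronic energy in the gas phase.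

For the cyanomethyl member the barrier at B3LYP/def2-SVP is 27.1 kcal/mol, for the cyclopentyl member it is 26.0 kcal/mol; the gap is 1.1 kcal/mol, and the lower barrier is the cyclopentyl member's.

At B3LYP-D3(BJ)/def2-SVP the barrier is 24.7 kcal/mol for the cyanomethyl member and 23.3 kcal/mol for the cyclopentyl member, a gap of 1.4 kcal/mol with the cyclopentyl member as the lower.

The change from B3LYP/def2-SVP to B3LYP-D3(BJ)/def2-SVP moves the cyanomethyl member's barrier by -2.4 kcal/mol and the cyclopentyl member's by -2.7 kcal/mol; taken as the cyclopentyl member's barrier less the cyanomethyl member's, the gap is -1.1 kcal/mol at B3LYP/def2-SVP and -1.4 kcal/mol at B3LYP-D3(BJ)/def2-SVP, a move of 0.3 kcal/mol.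

For the 130 pairs counted in this class, which 95 reactions make up, the median size of a barrier's move is 2.5 kcal/mol, that of a gap's move 0.6 kcal/mol; 1.1 kcal/mol or less is the move of eight gaps in ten; where the gap is called at B3LYP/def2-SVP, in 90 pairs, the order holds at B3LYP-D3(BJ)/def2-SVP in 83, turns in none and is too close to call in 7; this pair is among those counted.

With a further pair of the class in view, the gap at B3LYP/def2-SVP stands for the gap at B3LYP-D3(BJ)/def2-SVP, give or take 1.1 kcal/mol in eight cases of ten; against a gap's 0.6 kcal/mol, a barrier's own median move is 2.5 kcal/mol: twice as much or more; none of these numbers says how accurate either level is.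

This pair's gap moves by 0.3 kcal/mol, within the allowance of 1.1 kcal/mol; the cyclopentyl member has the lower barrier at B3LYP/def2-SVP and at B3LYP-D3(BJ)/def2-SVP alike: the order holds.

How often such an estimate holds was counted on some computed cases of the class; for further cases it may hold less often.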